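Take the step as drawn: `[CH2:2]=[S+:3][O-:9].O=C(c1ccco1)[CH:8]=[CH2:7]>>O=C(c1ccco1)[C@H:8]1[O:9][S:3][CH2:2][CH2:7]1`. On the left, C2 is a methylene end joined to S3, and S3 carries O9, which bears the negative charge. In the other partner, C7 is the methylene end of the double bond, and C8 bears a carbonyl group that leads on to a furan ring. The step drawn here, read from left to right, is a 1,3-dipolar cycloaddition of a sulfine (a thiocarbonyl oxide) to an alkene. The new bonds are C2-C7 and O9-C8. C2-S3 drops to a single bond, and C7-C8 drops to a single bond. The product carries a ring of five atoms: O9, S3, C2, C7 and C8.

A sceptic asks what "the barrier" of this step refers to. Which kind of energy is meant? From which starting point is it counted? The level is ωB97M-V/def2-TZVP//B3LYP-D3(BJ)/def2-SVP in the gas phase and the energies are given in electronic energy, unless something else is named; a barrier is counted from the separated molecules. That convention yields a barrier in electronic energy above the separated molecules at ωB97M-V/def2-TZVP//B3LYP-D3(BJ)/def2-SVP in the gas phase that comes to 19.7 kcal/mol.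

What changes once the nuclei carry their zero-point motion? The count then gives a barrier in electronic energy with zero-point energy above the separated molecules at ωB97M-V/def2-TZVP//B3LYP-D3(BJ)/def2-SVP in the gas phase that comes to 21.2 kcal/mol. The enthalpy counterpart is a barrier in enthalpy above the separated molecules at ωB97M-V/def2-TZVP//B3LYP-D3(BJ)/def2-SVP in the gas phase that comes to 20.5 kcal/mol. Free energy is the next thing to ask for, and with harmonic modes the calculation reports a barrier in free energy (harmonic, 1 atm) above the separated molecules at ωB97M-V/def2-TZVP//B3LYP-D3(BJ)/def2-SVP in the gas phase that comes to 33.9 kcal/mol. How much hangs on the treatment of the low modes? Handling them after Grimme brings a barrier in free energy (low modes after Grimme, 1 atm) above the separated molecules at ωB97M-V/def2-TZVP//B3LYP-D3(BJ)/def2-SVP in the gas phase that comes to 34.5 kcal/mol.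

One more question concerns the reference state. For dissolved molecules, the standard state of a free energy is the reference concentration at which each species is taken to stand. With that reference the harmonic route arrives at a barrier in free energy (harmonic, 1 M) above the separated molecules at ωB97M-V/def2-TZVP//B3LYP-D3(BJ)/def2-SVP in the gas phase that comes to 32.0 kcal/mol. The route with low modes after Grimme arrives at a barrier in free energy (low modes after Grimme, 1 M) above the separated molecules at ωB97M-V/def2-TZVP//B3LYP-D3(BJ)/def2-SVP in the gas phase that comes to 32.6 kcal/mol.

Where does the count begin? The calculation also finds a barrier in electronic energy above the complex of the two partners at ωB97M-V/def2-TZVP//B3LYP-D3(BJ)/def2-SVP in the gas phase that comes to 21.4 kcal/mol. The free-energy counterpart from the same complex is a barrier in free energy (harmonic, 1 atm) above the complex of the two partners at ωB97M-V/def2-TZVP//B3LYP-D3(BJ)/def2-SVP in the gas phase that comes to 24.9 kcal/mol. How far apart do the two zeros lie? Counted from the complex of the two partners the barrier in electronic energy at B3LYP-D3(BJ)/def2-SVP in the gas phase is 4.4 kcal/mol higher than counted from the separated molecules. Keep basis-set superposition in mind: with a double-zeta basis, partners that sit close use each other's basis functions, so the complex and the saddle point both come out a few kcal/mol too low relative to the separated molecules.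

Where does the step lead? The step delivers a reaction energy in electronic energy between the minima at the two ends of the path at ωB97M-V/def2-TZVP//B3LYP-D3(BJ)/def2-SVP in the gas phase that comes to -31.0 kcal/mol. The step also shows a reaction energy in electronic energy between the minima at the two ends of the path at B3LYP-D3(BJ)/def2-SVP in the gas phase that comes to -37.0 kcal/mol. This step's numbers are for its endo transition state.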